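Start at the reactant end of the path, where every bond is still as drawn: `C[N+:4](=[CH2:2])[N-:8]C(=O)C(F)(F)F.CNC(=O)[CH:3]=[CH2:7]>>CNC(=O)[C@H:3]1[N:8](C(=O)C(F)(F)F)[N:4](C)[CH2:2][CH2:7]1`. The step drawn here, read from left to right, is a 1,3-dipolar cycloaddition of an azomethine imine to an alkene. Trust only what the drawing shows, and read it atom by atom. N4 carries a methyl group and a positive formal charge, and a double bond ties it to the methylene carbon C2. N8 is joined to N4 by a single bond, carries a negative formal charge and bears the trifluoroacetyl group. On the other molecule, C3 bears the methylcarbamoyl group and is joined by a double bond to C7, a methylene end. Now the bookkeeping, checked bond by bond. Two bonds form, C2-C7 and N8-C3. C2-N4 drops to a single bond. C7-C3 drops to a single bond. The product holds a five-membered ring. Walk around it: N4, C2, C7, C3, N8, and back to N4. N4 keeps its methyl group, N8 its trifluoroacetyl group and C3 its methylcarbamoyl group. The transition state of this path is exo, with the carbonyl of the methylcarbamoyl group s-cis to the reacting C7-C3 double bond. The drawing stops there, and a claim about the path needs its terms stated.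

Unless the sentence names something else, read every energy as electronic energy at B3LYP-D3(BJ)/def2-SVP in the gas phase and every barrier as measured from the complex of the two partners. Bond orders are Wiberg bond orders in the IAO basis and charges are IAO charges. How far apart do C2 and C7 stand, and N8 and C3? 4% into the stretch of the path in which the bonds change, the electronic energy at B3LYP-D3(BJ)/def2-SVP in the gas phase stands at 3.5 kcal/mol above the complex of the two partners; C2-C7 is 2.65 Å long (bond order 0.08), N8-C3 is 2.64 Å long (0.06).

Where does the transition state lie? 38% of the stretch of the path in which the bonds change lies before the transition state. And by the measure of the bond orders? The two forming bonds have made 33% of their change in bond order at the transition state, on average: by that measure (under 40% early, over 60% late) it is early; where it lies on the way, in per cent of the stretch, is another measure. How high does the transition state stand? The calculation assigns it a barrier of 8.8 kcal/mol at B3LYP-D3(BJ)/def2-SVP in the gas phase, in electronic energy, above the complex of the two partners, next to a barrier of 13.2 kcal/mol at ωB97M-V/def2-TZVP//B3LYP-D3(BJ)/def2-SVP in the gas phase, in electronic energy, above the complex of the two partners.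

Do C2-C7 and N8-C3 change together, or one after the other? Along the path N8-C3 lags behind C2-C7. In figures, C2-C7 reaches half of its change at 41% of the stretch of the path in which the bonds change, and N8-C3 reaches half of its change at 65% of that stretch. Along the path the bonds change in one stage.

What do C2-C7 and N8-C3 show past the transition state? 49% into the stretch of the path in which the bonds change, the electronic energy at B3LYP-D3(BJ)/def2-SVP in the gas phase stands at 5.8 kcal/mol above the complex of the two partners; C2-C7 is 1.82 Å long (bond order 0.69), N8-C3 is 2.33 Å long (0.33). The path goes on beyond the point at 49% of that stretch: the energy there is still 35.4 kcal/mol above the minimum at the product end of the path. The calculation gives a reaction energy of -29.6 kcal/mol at B3LYP-D3(BJ)/def2-SVP in the gas phase, in electronic energy, between the minima at the two ends of the path.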